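The formyl member: `C[S@@:4](=[O:9])[CH2:2][CH2:6]C=O>>C[S:4][OH:9].O=C[CH:6]=[CH2:2]`. The 2-pyridyl member: `C[S@:4](=[O:9])[CH2:2][CH2:6]c1ccccn1>>C[S:4][OH:9].c1ccc([CH:6]=[CH2:2])nc1`. The two reactions drawn here belong to one class: read from left to right, each is a sulfoxide syn elimination.

The single change between the two structures is the group on C6: a formyl group in the formyl member, a 2-pyridyl group in the 2-pyridyl member. The formyl group joins C6 through its carbonyl carbon, which carries one hydrogen and a double bond to oxygen. The pyridine ring holds six atoms, five carbons and one nitrogen. It joins C6 through the ring carbon next to that nitrogen. Each reactant is a sulfoxide in which S4 carries a methyl group and the oxygen O9. S4 is bonded to the methylene carbon C2, and C2 to C6, which bears the hydrogen H6. In both reactions H6-O9 forms and H6-C6 breaks. In the same step C2-S4 breaks, S4-O9 drops to a single bond, and C6-C2 rises to a double bond. The varied group stands directly on C6, an atom that loses its bond to H6 and becomes one end of the new double bond. Each reaction gives two products. One is common to both: the sulfenic acid in which S4 keeps its methyl group and O9, and O9 now bears the former H6. The other is an alkene with C2 as its methylene end and the varied group still on C6: propenal from the formyl member, a vinylpyridine from the 2-pyridyl member.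

The energies at both levels rest on the geometries optimised at B3LYP-D3(BJ)/def2-SVP; gaps of 1.0 kcal/mol or less are left uncalled; either member's barrier starts from the reactant at its lowest located minimum; the kind of energy and the medium stay the same throughout: electronic energy, in the gas phase. At B3LYP-D3(BJ)/def2-SVP the barrier is 13.7 kcal/mol for the formyl member and 21.6 kcal/mol for the 2-pyridyl member; the gap is 7.9 kcal/mol, and the lower barrier is the formyl member's. The formyl member's barrier stands at 19.6 kcal/mol and the 2-pyridyl member's at 28.3 kcal/mol at B3LYP-D3(BJ)/def2-TZVP; the formyl member's is the lower by 8.7 kcal/mol. The barriers move by +5.9 kcal/mol for the formyl member and by +6.7 kcal/mol for the 2-pyridyl member between B3LYP-D3(BJ)/def2-SVP and B3LYP-D3(BJ)/def2-TZVP; with its sign, as the 2-pyridyl member's barrier less the formyl member's, the gap reads +7.9 kcal/mol and then +8.7 kcal/mol: a move of 0.8 kcal/mol. For the 74 pairs counted in this class, which 69 reactions make up, 6.2 kcal/mol is the median size of a barrier's move and 0.7 kcal/mol that of a gap's; eight of ten gaps move by 1.5 kcal/mol or less; of the 59 pairs whose gap is called at B3LYP-D3(BJ)/def2-SVP, the order at B3LYP-D3(BJ)/def2-TZVP is the same in 54, the reverse in none and too close to call in 5; the count takes in this pair too. As for a further pair of this class, what the gap is at B3LYP-D3(BJ)/def2-SVP serves as the estimate at B3LYP-D3(BJ)/def2-TZVP, and eight of ten stay within 1.5 kcal/mol of that; a barrier by itself moves by 6.2 kcal/mol in the median, at least twice as far as a gap (0.7 kcal/mol); the 1.5 kcal/mol comes from the spread of the gaps' moves and says nothing of the error of either level. The gap of this pair moves by 0.8 kcal/mol, which lies within the 1.5 kcal/mol that covers eight cases of ten; the order of the two holds, with the formyl member the lower at B3LYP-D3(BJ)/def2-SVP as at B3LYP-D3(BJ)/def2-TZVP.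

How often such an estimate holds was counted on some computed cases of the class; for further cases it may hold less often.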